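Notes for later, starting at the reactant end of the path, where the two partners are still two molecules. The reaction as drawn: `C/[N+:2]([CH2-:1])=[CH:5]/C.C[C:9](C)=[CH:8]OC(F)(F)F>>C[N:2]1[CH2:1][C@H:8](OC(F)(F)F)[C:9](C)(C)[C@H:5]1C`.

As drawn, from left to right, this step is a 1,3-dipolar cycloaddition of an azomethine ylide to an alkene.

The ylide is `[CH2-:1]/[N+:2](C)=[CH:5]\C`. N2 carries the formal positive charge and a methyl group, with a double bond to C5 and a single bond to C1. C1 is a methylene end with the formal negative charge, and C5 bears one methyl group and one hydrogen. The alkene is `C[C:9](C)=[CH:8]OC(F)(F)F`. C9 carries two methyl groups, C8 carries the trifluoromethoxy group and one hydrogen, and a double bond joins C9 to C8.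

Now the other side of the arrow, `C[C@H:5]1[N:2](C)[CH2:1][C@H:8](OC(F)(F)F)[C:9]1(C)C`. N2, C1, C8, C9 and C5 make up a five-membered ring, and the formal charges are gone: N2 is a neutral ring nitrogen that keeps its methyl group. Reading the labels across the arrow, two bonds form, C5-C9 and C1-C8. C5-N2 drops to a single bond, and C9-C8 drops to a single bond. C8 keeps the trifluoromethoxy group, C9 keeps both methyl groups, and C5 keeps its methyl group. The transition state on this path is endo, with trifluoromethoxy as the reference group.

For the numbers from here on, here the level is B3LYP-D3(BJ)/def2-SVP in the gas phase, energies are told in electronic energy and a barrier is measured from the complex of the two partners, save where something else is named. As for the bonds, the bond orders are of Wiberg's kind, in the IAO basis.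

Take the atom pairs C5 with C9 and C1 with C8: at 3% of the stretch of the path in which the bonds change, the electronic energy at B3LYP-D3(BJ)/def2-SVP in the gas phase is 4.8 kcal/mol above the complex of the two partners, with C5-C9 at 2.90 Å (bond order 0.06), C1-C8 at 2.80 Å (0.07).

Where does the transition state lie on the way? The transition state is reached at 38% of the stretch of the path in which the bonds change.

How high does it stand? The climb comes out as a barrier of 9.7 kcal/mol at B3LYP-D3(BJ)/def2-SVP in the gas phase, in electronic energy, above the complex of the two partners. Right beside it stands a barrier of 11.7 kcal/mol at ωB97M-V/def2-TZVP//B3LYP-D3(BJ)/def2-SVP in the gas phase, in electronic energy, above the complex of the two partners.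

How far have the bond changes come at that saddle point? Judged by how far the bond changes have come at the transition state, 28% on average (under 40% early, over 60% late), the transition state is early; the per cent of the stretch says where it lies on the way, which is another measure. Along the path the bonds change in one stage.

Then C5-C9 and C1-C8 once more: at 51% of the stretch of the path in which the bonds change, the electronic energy at B3LYP-D3(BJ)/def2-SVP in the gas phase is 7.1 kcal/mol above the complex of the two partners, with C5-C9 at 2.36 Å (bond order 0.43), C1-C8 at 2.17 Å (0.50).

The point at 51% of that stretch is not the path's end: its energy stands 64.6 kcal/mol above the minimum at the product end of the path. The whole step comes out with a -57.5 kcal/mol reaction energy at B3LYP-D3(BJ)/def2-SVP in the gas phase, in electronic energy, between the minima at the two ends of the path.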